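Start with what you can read off the drawing, which groups sit on or next to the reacting atoms of this step: `C#C[C:4](C)([OH:1])[O:8][C:3](C)=O>>C#C[C:4](C)=[O:8].C[C:3](=O)[OH:1]`. By its class are meant the steps of two public data sets, computed anew, that share its pattern of bonds formed, broken and changed in order between the same elements.

What sits on C4? Four groups: an ethynyl group, a methyl group, the hydroxyl oxygen O1 and a second oxygen, O8. So one carbon carries two oxygens. And what lies beyond those oxygens? O1 bears a single hydrogen and nothing else. O8 is joined to C3, the carbonyl carbon of an acetyl group, and C3 bears a methyl group and a carbonyl oxygen. The reactant is one molecule, then, with a hydroxyl group and an acetate on the same carbon, and that carbon also holds the ethynyl group.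

Which bonds change? Four of them, all among the atoms O1, C3, O8 and C4. O1-C3 forms, so the hydroxyl oxygen takes up the acetyl carbon. O8-C3 breaks, and the acetyl carbon parts from the oxygen that held it. C4-O1 breaks as well. C4-O8 rises to a double bond.

What is new at the end? Two molecules stand in place of one: a ketone with its carbonyl group at C4-O8, and acetic acid, with O1 as the hydroxyl oxygen on C3.

What stays untouched? The ethynyl group, both methyl groups and the carbonyl oxygen on C3 take no part in the change, and the hydrogen stays on O1. At the saddle point, O1, C3, O8 and C4 form a ring of four atoms.

The geometries come from B3LYP-D3(BJ)/def2-SVP; the barriers, electronic energies in the gas phase, count from the minimum at the reactant end of the path. From B3LYP/def2-SVP to B3LYP-D3(BJ)/def2-SVP this step's barrier goes from 43.6 kcal/mol to 43.6 kcal/mol: by 0.0 kcal/mol. In its class, 112 steps computed alike, the same change comes to -0.7 kcal/mol in the median and to between -1.5 kcal/mol and -0.1 kcal/mol in eight of ten: this step lies over the upper end of that span. The barrier at B3LYP/def2-SVP with the class's median added came within 0.8 kcal/mol of the barrier at B3LYP-D3(BJ)/def2-SVP in eight of ten or more of these steps: allow for as much on a next step of the class. For this step the sum is 42.9 kcal/mol and the barrier at B3LYP-D3(BJ)/def2-SVP 43.6 kcal/mol: 0.7 kcal/mol apart, within the allowance; the allowance is the longer of the span's two sides, so a step beyond the span's nearer end can still lie within the allowance; with nothing added the two barriers lie 0.0 kcal/mol apart; this step is itself among the 112 steps counted.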